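The reactant `[H]/N=[C:6](\[O:1][CH3:9])[O:4][CH:3]=O` is built around the imidate carbon C6, which carries three groups: an imine nitrogen with its hydrogen, the methoxy oxygen O1, and the oxygen O4 of a formyloxy group. O1 is joined to the methyl carbon C9, and H9 is one of the hydrogens on C9. O4 is joined to the formyl carbon C3, which also bears a carbonyl oxygen and a hydrogen of its own. With labels the reactant is `[H]/N=[C:6](/[O:4][CH:3]=O)[O:1][CH3:9]`. The products are three small molecules: `[O:1]=[CH2:9]` from the methoxy group, `N=[C:6]=[O:4]` from the centre, and `O=[CH2:3]` from the formyl group. Reading reactant against products, C3-H9 forms, while C9-H9, C6-O1 and C3-O4 each break. The bonds C9-O1 and C6-O4, drawn single in the reactant, are drawn double in the products. The atoms H9, C9, O1, C6, O4 and C3 close a loop, and at the transition state the reacting atoms form a ring of six atoms.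

From the structures alone, the forecaster reasoned that H9 would have to leave a methoxy carbon with nothing to assist it (a mistaken premise, since a lone pair on O1 can assist) and travel in a hydride-like manner to the formyl carbon. It thought that this motion should be demanding and that a cyclic fragmentation with so many bonds changing should need a high barrier, and it guessed a value accordingly. The forecaster judged C3-O4 to be the weaker link and expected it to lengthen before C6-O1. It reasoned that charge gathering on O4 should then push C6-O1 apart as the cumulated product takes shape. The forecaster expected a central transition state, judged by the hydrogen motion. It expected the path to run in two stages, with the separation of C6-O1 as a distinct second stage on the descent.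

Two conventions are needed to follow the computed path. For energies, unless something else is named, an energy here is an electronic energy at B3LYP-D3(BJ)/def2-SVP in the gas phase, and a barrier is counted from the minimum at the reactant end of the path. For bonding, by bond order is meant the Wiberg bond order in the IAO basis.

The place to look at the reactant end of the stretch is the gap between H9 and C3, set against the three bonds that are to break. 2% into the stretch of the path in which the bonds change, the electronic energy at B3LYP-D3(BJ)/def2-SVP in the gas phase stands at 14.4 kcal/mol above the minimum at the reactant end of the path; C3-H9 is 1.96 Å long (bond order 0.03), C9-H9 is 1.09 Å long (0.92), C6-O1 is 1.36 Å long (1.03), C3-O4 is 1.46 Å long (0.93).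

The next thing to inspect is where H9 stands between its two carbons near the top of the profile, and what remains of the two carbon-oxygen bonds there. 49% into that stretch the energy stands at 63.7 kcal/mol; C3-H9 is 1.36 Å long (bond order 0.42), C9-H9 is 1.31 Å long (0.50), C6-O1 is 1.68 Å long (0.58), C3-O4 is 1.93 Å long (0.36).

Where is the saddle point on this stretch? In the calculation, the transition state lies at 53% of the stretch of the path in which the bonds change. On its position, the blind forecast that the transition state would be central holds: judged by how far the bond changes have come, the transition state is central.

At the top of the path the calculation gives a barrier of 64.5 kcal/mol in electronic energy above the minimum at the reactant end of the path at B3LYP-D3(BJ)/def2-SVP in the gas phase. A single-point energy on the same geometries yields a barrier of 71.6 kcal/mol in electronic energy above the minimum at the reactant end of the path at ωB97M-V/def2-TZVP//B3LYP-D3(BJ)/def2-SVP in the gas phase. The blind forecast of 44.0 kcal/mol for the barrier in electronic energy above the minimum at the reactant end of the path at B3LYP-D3(BJ)/def2-SVP in the gas phase lies 20.5 kcal/mol under the calculated value.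

How do the breaking bonds relate to one another? For the hydrogen's old bond and the imidate bond, along the path C9-H9 and C6-O1 change together. The saddle point itself allows one comparison of the two carbon-oxygen bonds: at the transition state, C6-O1 is less advanced than C3-O4. Now the sequence along the whole path. The blind forecast that C3-O4 would change before C6-O1 along the path has the numbers leaning in its favour: they put C3-O4 ahead, though not by enough on every measure for a firm call. As to the number of stages, the forecast that the path would run in two stages does not hold: the path has a single stage.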